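The forecaster could see the drawn structures, the list of bonds that change, and the method that was to be applied. It could not see any energy, length or bond order. The reactant is `C[C:7](C)([OH:3])[CH2:6][C:8](N)=O`. The products are `C[C:7](C)=[CH2:6]` and `N[C:8](=O)[OH:3]`.

What has to happen can be read from these drawings. C8-O3 forms. C6-C8 breaks, and C7-O3 breaks. C7-C6 rises to a double bond. The hydroxyl group keeps its hydrogen throughout.

How did the forecaster reason about the cost? The forecaster pictured C7, O3, C8 and C6 as a small closed quadrilateral at the saddle point. It reasoned that no hydrogen moves, so that no roomier cyclic arrangement should be available to ease the change. The forecaster thought that reorganising two sigma bonds across such a ring should be costly. It expected the two methyl groups on C7 to support positive character there as O3 departs. From its sense of related oxygen transfers to a carbonyl carbon, the forecaster guessed the barrier.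

And the geometry? The forecaster expected both bonds to O3 to be partial bonds of like order, with the forming one stretched slightly beyond the breaking one. It reasoned that the bond changes would stand near their midpoint and that the climb would be large in both directions, so it expected a central transition state.

Now the saddle point itself. The reacting atoms form a ring of four atoms, and the optimised structure has a single imaginary frequency of 584i cm-1.

How long is the new bond to oxygen there? The calculation finds a C8-O3 distance of 1.60 Å at the transition state, against a C8-O3 distance of 1.36 Å at the product end of the path. The blind forecast of 2.05 Å for C8-O3 at the transition state came out 0.45 Å too long.

Next the old bond to oxygen. It starts from a C7-O3 distance of 1.41 Å at the reactant end of the path and reaches a C7-O3 distance of 2.10 Å at the transition state. On this length, the forecast of 1.95 Å for C7-O3 came out 0.15 Å too short, which counts as a hit.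

The carbon-carbon bond that is to break shows a C6-C8 distance of 1.52 Å at the reactant end of the path and a C6-C8 distance of 1.76 Å at the transition state.

How far have the bonds come? A word on definitions: the bond orders are of Wiberg's kind, in the IAO basis and the charges are IAO charges, at B3LYP-D3(BJ)/def2-SVP. C8-O3 stands at 62% of its change in bond order at the transition state, and C7-O3 stands at 74% of its change in bond order. With one mostly formed and the other mostly broken, these bonds are less alike than forecast, and the guess that the forming one would be the longer does not hold. C6-C8 stands at 37% of its change in bond order. The bond between the future alkene carbons is C7-C6, found as C7-C6 with a bond order of 1.23. The three forming and breaking bonds have made 58% of their change in bond order on average. As for where the saddle point lies, the blind forecast that the transition state would be central holds: the saddle point is central.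

How high is it? The convention comes in here: what follows is electronic energy at ωB97M-V/def2-TZVP on geometries from B3LYP-D3(BJ)/def2-SVP in the gas phase wherever nothing else is named, with each barrier counted from the minimum at the reactant end of the path. The two ends of the path are separated by a reaction energy in electronic energy between the minima at the two ends of the path at ωB97M-V/def2-TZVP//B3LYP-D3(BJ)/def2-SVP in the gas phase that comes to 10.6 kcal/mol. Across the three methods, keeping the structures of the saddle point and of the minima on both sides as B3LYP-D3(BJ)/def2-SVP gave them, the barrier in electronic energy above the minimum at the reactant end of the path in the gas phase is 70.3 kcal/mol at B3LYP-D3(BJ)/def2-SVP, 74.4 kcal/mol at M06-2X/def2-TZVP and 71.8 kcal/mol at ωB97M-V/def2-TZVP. The blind forecast of 49.0 kcal/mol for the barrier in electronic energy above the minimum at the reactant end of the path at ωB97M-V/def2-TZVP//B3LYP-D3(BJ)/def2-SVP in the gas phase came out 22.8 kcal/mol too low.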